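Structures first: `C[C@H:2]1[CH:7]=[CH:9][CH2:4][N:1]=[N:6]1>>C/[CH:2]=[CH:7]/[CH:9]=[CH2:4].[N:1]#[N:6]` and `CC(=O)[C@@H:2]1[CH:7]=[CH:9][CH2:4][N:1]=[N:6]1>>CC(=O)/[CH:2]=[CH:7]/[CH:9]=[CH2:4].[N:1]#[N:6]`.

The two reactions shown share their class: either one, taken from left to right as drawn, is a retro-Diels-Alder loss of dinitrogen from a 3,6-dihydropyridazine to a diene.

One group differs: methyl on C2 in the methyl member, acetyl on C2 in the acetyl member. Left-hand side of each: one six-membered ring, running C2, C7, C9, C4, N1, N6 and closing back on C2. Right-hand side of each: two separate molecules, the open-chain diene from C2 to C4 and dinitrogen from N1 and N6. Two bonds break, C2-N6 and C4-N1. C2-C7 and C9-C4, single on the left, are double on the right. N1-N6, double on the left, is triple on the right. C7-C9, double on the left, is single on the right. The group stands directly on an atom whose bonds change, in both members and on both sides: on the left on the ring carbon C2 bonded to N6, on the right on the diene end C2 doubly bonded to C7.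

Both reaction energies are defined alike: the difference between the separate, relaxed molecules of the two sides, with the left-hand side subtracted; only the level changes; the reaction energies stay electronic and in the gas phase; lower means more negative or less positive, and a lower member is named only where the two differ by more than 1.0 kcal/mol; the same structures, those optimised at B3LYP-D3(BJ)/def2-SVP, are used at both levels.

For the reaction energy at M06-2X/def2-TZVP the calculation returns -38.1 kcal/mol for the methyl member and -40.8 kcal/mol for the acetyl member; the two differ by 2.7 kcal/mol, with the acetyl member the lower.

Taken at ωB97M-V/def2-TZVP, the reaction energy is -37.0 kcal/mol in the methyl member's case and -39.8 kcal/mol in the acetyl member's: the acetyl member is lower in reaction energy by 2.8 kcal/mol.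

The difference, the acetyl member's reaction energy less the methyl member's, is itself a reaction energy: that of a formal exchange, the acetyl member's reaction run forwards and the methyl member's run backwards.

The methyl member's reaction energy shifts by +1.1 kcal/mol between M06-2X/def2-TZVP and ωB97M-V/def2-TZVP; the acetyl member's shifts by +1.0 kcal/mol; the difference reads -2.7 kcal/mol at M06-2X/def2-TZVP and -2.8 kcal/mol at ωB97M-V/def2-TZVP and so changes by 0.1 kcal/mol.

From 253 reactions of this class 315 pairs were formed and counted: the median sizes are 1.2 kcal/mol for the shift of a reaction energy and 0.3 kcal/mol for the change of a difference; in eight pairs out of ten the change stays at 0.6 kcal/mol or less; a lower member can be named at M06-2X/def2-TZVP in 227 pairs: at ωB97M-V/def2-TZVP the same member is lower in 211, the other in none, and the call is too close in 16; this pair is part of that count.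

If a further pair from the class is to be judged, no correction is applied: the difference at M06-2X/def2-TZVP is taken over at ωB97M-V/def2-TZVP, and eight times out of ten that misses by 0.6 kcal/mol or less; the lower member stays the lower in 211 of 227 pairs that can be ranked; for a single reaction energy the median shift is 1.2 kcal/mol, two times the difference's 0.3 kcal/mol or more; the accuracy of either level is not what these counts test.

In this pair the difference changes by 0.1 kcal/mol, within the rule's 0.6 kcal/mol; at M06-2X/def2-TZVP as at ωB97M-V/def2-TZVP, the lower reaction energy belongs to the acetyl member.

How often such an estimate holds was counted on some computed cases of the class; for further cases it may hold less often.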